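`O=C1CC[N+:5](=[CH2:7])[N-:8]1.C[CH:9]=[CH2:6]>>C[C@@H:9]1[CH2:7][N:5]2CCC(=O)[N:8]2[CH2:6]1`

`O=C1CC[N+:5](=[CH2:7])[N-:8]1.C[Se][CH:9]=[CH2:6]>>C[Se][C@@H:9]1[CH2:7][N:5]2CCC(=O)[N:8]2[CH2:6]1`

The two reactions drawn here belong to one class: read from left to right, each is a 1,3-dipolar cycloaddition of an azomethine imine to an alkene.

The single change between the two drawings is the group on C9 of the alkene: the methyl member carries a methyl group there, and the methylseleno member carries a methylseleno group, joined to C9 through selenium. The dipole is the same molecule in both reactions, a five-membered ring holding a carbonyl group, two ring methylene carbons and the adjacent nitrogens N5 and N8. N8 sits next to the carbonyl carbon and carries the negative charge; N5 carries the positive charge and a double bond out of the ring to the methylene carbon C7. The alkene of the methyl member is propene; in both members its other end, C6, is an unsubstituted methylene. Two bonds form when the partners join: C7-C9 and N8-C6. No bond breaks. C7-N5 drops to a single bond, C9-C6 drops to a single bond, and the drawn products carry no charges on N5 and N8. The changed group stands directly on a reacting atom: C9 is one end of the new C7-C9 bond. Each product has two five-membered rings sharing the two nitrogens, the new ring running through N5, C7, C9, C6 and N8.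

The energies at both levels rest on the geometries optimised at B3LYP-D3(BJ)/def2-SVP; both members' barriers are counted from the separated molecules; the barriers are given in electronic energy, in the gas phase; two barriers that lie 1.0 kcal/mol or less apart count as too close to call. The members are compared by their endo transition states, and the exo ones are left out.

At B3LYP/def2-SVP one finds a barrier of 15.9 kcal/mol for the methyl member and of 14.2 kcal/mol for the methylseleno member: the two lie 1.7 kcal/mol apart, and the methylseleno member has the lower barrier.

At B3LYP-D3(BJ)/def2-SVP the calculation gives 7.9 kcal/mol for the methyl member and 5.2 kcal/mol for the methylseleno member: the methylseleno member has the lower barrier, by 2.7 kcal/mol.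

Between B3LYP/def2-SVP and B3LYP-D3(BJ)/def2-SVP the two barriers move by -8.0 kcal/mol (the methyl member) and -9.0 kcal/mol (the methylseleno member); taken as the methylseleno member's barrier less the methyl member's, the gap is -1.7 kcal/mol at B3LYP/def2-SVP and -2.7 kcal/mol at B3LYP-D3(BJ)/def2-SVP, a move of 1.0 kcal/mol.

Over 94 counted pairs, made of 113 reactions of this class, by size, the median move is 9.3 kcal/mol for a barrier and 0.8 kcal/mol for a gap, and eight gaps of ten move by 1.5 kcal/mol or less; the order that is called at B3LYP/def2-SVP, in 62 pairs, stands at B3LYP-D3(BJ)/def2-SVP in 52, is turned round in none and is too close to call in 10; the class's count takes in this pair too.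

If a further pair of this class is in question, the gap at B3LYP/def2-SVP stands for the gap at B3LYP-D3(BJ)/def2-SVP, give or take 1.5 kcal/mol in eight cases of ten; the barriers themselves move at least twice as far: 9.3 kcal/mol in the median against 0.8 kcal/mol; these numbers are on the change of level alone, not on how true either level is.

Here the gap moves by 1.0 kcal/mol, which is within the allowance of 1.5 kcal/mol; the pair's order holds: the methylseleno member has the lower barrier at B3LYP/def2-SVP and at B3LYP-D3(BJ)/def2-SVP.

How often such an estimate holds was counted on some computed cases of the class; for further cases it may hold less often.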